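In `[CH2:7]=[S+:6][O-:8].N#C[C:3]#[C:9]C#N>>N#C[C:3]1=[C:9](C#N)[O:8][S:6][CH2:7]1` the bonds to be made are C7-C3 and O8-C9. As drawn, from left to right, this step is a 1,3-dipolar cycloaddition of a sulfine (a thiocarbonyl oxide) to an alkyne. Two molecules stand on the left. The sulfine `[CH2:7]=[S+:6][O-:8]` is a chain of three atoms: C7 is a methylene end, doubly bonded to S6, while S6 carries a formal positive charge and the terminal O8 a formal negative charge. The alkyne `N#C[C:3]#[C:9]C#N` is dicyanoacetylene, and each carbon of its triple bond, C3 and C9, bears a cyano group. One molecule stands on the right: `N#C[C:3]1=[C:9](C#N)[O:8][S:6][CH2:7]1`, a neutral ring of five atoms in which oxygen and sulfur are neighbours. The new bonds join the two ends of the sulfine chain to the two alkyne carbons, and no bond is lost outright. Instead, C7-S6 drops to a single bond, and C3-C9 drops to a double bond. The formal charges of S6 and O8 are gone on the product side. In this class two molecules become one; a single level serves throughout, B3LYP-D3(BJ)/def2-SVP in the gas phase, for geometries and harmonic frequencies too; the two reaction energies told here are taken between the separate, relaxed molecules of the two sides, as the product side's energy less the reactant side's; free energies are for ideal gases at 298.15 K, each species at 1 atm. The correction of this step is +14.4 kcal/mol: its reaction energy is -61.6 kcal/mol in electronic energy and -47.2 kcal/mol in free energy. The entropy term alone comes to +11.4 kcal/mol: the product is one molecule where two moved and turned freely, and that motion is now vibration; beside the entropy term stands +3.0 kcal/mol of zero-point energy and thermal enthalpy. Class aside, over 22,021 computed steps in which two molecules become one, none larger than 28 non-hydrogen atoms, the median correction is +18.1 kcal/mol, four in five from +16.1 kcal/mol to +19.7 kcal/mol; so a step of no known class is estimated by its electronic reaction energy plus 18.1 kcal/mol, with 2.0 kcal/mol as the margin. The margin is too narrow for some kinds of joining, though, whose correction is only about 15 kcal/mol. In this one class 679 steps are counted: median correction +17.8 kcal/mol, four fifths of them between +16.3 kcal/mol and +19.2 kcal/mol; this step's own correction lies under that range. Knowing the class sharpens the estimate: add 17.8 kcal/mol to the electronic reaction energy of a further step to reach the one in free energy, margin 1.5 kcal/mol, that range's farthest reach from its median; both margins are on the correction between the two kinds of energy, neither on the level's own error. This step by the coarser rule: -43.5 kcal/mol, against -47.2 kcal/mol from the calculation, a gap of 3.7 kcal/mol, outside that rule's margin of 2.0 kcal/mol. By the class's median, -61.6 kcal/mol plus 17.8 kcal/mol, the estimate for this step is -43.8 kcal/mol: a gap of 3.4 kcal/mol to the computed -47.2 kcal/mol, outside the class's margin of 1.5 kcal/mol; here the class's rule comes nearer. The def2-SVP basis is too small for the bonds of oxidised sulfur. B3LYP-D3(BJ)/def2-SVP puts this step's electronic reaction energy too low: on the same geometries ωB97M-V/def2-TZVP gives -53.7 kcal/mol.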